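Which bonds have to be made and broken in `COc1ccc([C:3]#[N+:7][N-:9]/[C:2](OC)=[N:5]/C)cc1>>COc1ccc(-[c:3]2[n:5](C)[c:2](OC)[n:9][n:7]2)cc1`? One bond forms, C3-N5, and none breaks as drawn. Along the chain the atoms run C3, N7, N9, C2, N5, so joining the two ends closes a ring. The ring of the product has five members. C3 bears the para-methoxyphenyl ring, C2 a methoxy group and N5 a methyl group, and all three stay in place. The chain carries formal charges, positive on N7 and negative on N9, and the product carries none. In one way of drawing the product with localised bonds, C3-N7 drops from a triple to a double bond, C2-N5 drops to a single bond and N9-C2 rises to a double bond.

As drawn, from left to right, this step is a ring closure of an N-imidoyl nitrile imine to a 4H-1,2,4-triazole.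

How high is the saddle point between these two ends? And when somebody quotes that height, what has to be known before the figure means anything: which kind of energy, which level, which medium? A starting convention comes before any number: unless the sentence names something else, read every energy as electronic energy at ωB97M-V/def2-TZVP on geometries from B3LYP-D3(BJ)/def2-SVP in the gas phase and every barrier as measured from the minimum at the reactant end of the path. On that footing the calculation arrives at a barrier of 4.5 kcal/mol in electronic energy above the minimum at the reactant end of the path at ωB97M-V/def2-TZVP//B3LYP-D3(BJ)/def2-SVP in the gas phase.

Does zero-point energy change that figure? Including it brings a barrier of 4.1 kcal/mol in electronic energy with zero-point energy above the minimum at the reactant end of the path at ωB97M-V/def2-TZVP//B3LYP-D3(BJ)/def2-SVP in the gas phase.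

The enthalpy of activation is the difference in enthalpy between the saddle point and the minimum from which the step starts. For this closure the computed value is a barrier of 3.6 kcal/mol in enthalpy above the minimum at the reactant end of the path at ωB97M-V/def2-TZVP//B3LYP-D3(BJ)/def2-SVP in the gas phase.

And free energy? Here the calculation has a barrier of 4.9 kcal/mol in free energy (harmonic, 1 atm) above the minimum at the reactant end of the path at ωB97M-V/def2-TZVP//B3LYP-D3(BJ)/def2-SVP in the gas phase.

How much depends on the treatment of the low modes? Handling them after Grimme brings a barrier of 4.7 kcal/mol in free energy (low modes after Grimme, 1 atm) above the minimum at the reactant end of the path at ωB97M-V/def2-TZVP//B3LYP-D3(BJ)/def2-SVP in the gas phase.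

Does the standard state matter as well? Changing it gives a barrier of 4.9 kcal/mol in free energy (harmonic, 1 M) above the minimum at the reactant end of the path at ωB97M-V/def2-TZVP//B3LYP-D3(BJ)/def2-SVP in the gas phase.

The level has stayed fixed so far. What do other levels give for the same structures? On the geometries optimised at B3LYP-D3(BJ)/def2-SVP, the saddle point's and those of the minima on both sides, the barrier in electronic energy above the minimum at the reactant end of the path in the gas phase comes to 5.7 kcal/mol at B3LYP-D3(BJ)/def2-SVP, 6.1 kcal/mol at B3LYP/6-31G(d), 5.6 kcal/mol at B3LYP-D3(BJ)/def2-TZVP, 5.2 kcal/mol at ωB97X-D/6-311+G(d,p) and 4.5 kcal/mol at ωB97M-V/def2-TZVP.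

What remains to check? The barrier, counted from the minimum at the reactant end of the path, moves by 0.9 kcal/mol on the way from the gas phase into a conductor-like polarizable continuum model of acetonitrile, at B3LYP-D3(BJ)/def2-SVP, in electronic energy: the two values count as about the same. The barrier, counted from the minimum at the reactant end of the path, moves by 0.5 kcal/mol on the way from the gas phase into a conductor-like polarizable continuum model of toluene, at B3LYP-D3(BJ)/def2-SVP, in electronic energy: the two values count as about the same.

Where does the step lead?

The closure shows a -50.1 kcal/mol reaction energy in electronic energy between the minima at the two ends of the path at B3LYP-D3(BJ)/def2-SVP in the gas phase.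

The same closure has a -57.6 kcal/mol reaction energy in electronic energy between the minima at the two ends of the path at ωB97M-V/def2-TZVP//B3LYP-D3(BJ)/def2-SVP in the gas phase.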